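Student: What happens when these two molecules react, and where on the path does the transition state lie?

Tutor: Let us start with the drawing and read it slowly: `C/[CH:3]=[N+:8](/C)[O-:2].CC(C)/[CH:1]=[CH:6]\C>>CC(C)[C@H:1]1[O:2][N:8](C)[C@H:3](C)[C@H:6]1C`. Look at the left side. C3 carries a methyl group and one hydrogen, and a double bond joins it to N8. N8 carries a second methyl group and is also bonded to O2, the end atom of that partner. In the other partner a double bond joins C1 and C6. C1 carries an isopropyl group and one hydrogen, and C6 carries a methyl group and one hydrogen. Now the right side. The product holds a five-membered ring that runs through an oxygen, a nitrogen and three carbons. The isopropyl group and the three methyl groups stay on the atoms that carried them on the left.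

One convention for what comes: the bond orders are of Wiberg's kind, in the IAO basis and the charges are IAO charges.

With that in hand, compare the two sides bond by bond. Two bonds form: C3-C6 and O2-C1. C3-N8 drops to a single bond, and C6-C1 drops to a single bond. O2 ends up bonded to N8 and C1, and C6 ends up bonded to C3 and C1. On the left N8 is drawn with a formal plus and O2 with a formal minus, and both marks are gone on the right. As drawn, from left to right, this step is a 1,3-dipolar cycloaddition of a nitrone to an alkene. The transition state has an endo shape, and its reacting atoms form a ring of five atoms.

The energies need one more convention. Unless something else is named, an energy here is an electronic energy at B3LYP-D3(BJ)/def2-SVP in the gas phase and a barrier is counted from the complex of the two partners.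

Where does the transition state lie? The transition state lies at 45% of the stretch of the path in which the bonds change. How high is it? The calculation finds a barrier of 18.6 kcal/mol in electronic energy above the complex of the two partners at B3LYP-D3(BJ)/def2-SVP in the gas phase. Right beside it stands a barrier of 22.6 kcal/mol in electronic energy above the complex of the two partners at ωB97M-V/def2-TZVP//B3LYP-D3(BJ)/def2-SVP in the gas phase. How far have C3-C6 and O2-C1 come there? At the transition state the two forming bonds stand, on average, at 39% of their change in bond order; under 40% counts as early and over 60% as late, so it is early; the per cent of the stretch measures something else, the place on the way. Along the path the bonds change in one stage.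

Put your eye on C3, C6, O2 and C1. 49% of the way along the stretch of the path in which the bonds change, the electronic energy at B3LYP-D3(BJ)/def2-SVP in the gas phase lies 18.5 kcal/mol above the complex of the two partners; C3-C6 measures 2.09 Å (bond order 0.47), O2-C1 measures 2.13 Å (0.38). Keep watching the same four atoms, C3, C6, O2 and C1. 98% of the way along that stretch, the energy lies at -12.0 kcal/mol; C3-C6 measures 1.59 Å (bond order 0.94), O2-C1 measures 1.58 Å (0.86). The path goes on beyond the point at 98% of that stretch: the energy there is still 10.6 kcal/mol above the minimum at the product end of the path. This step has a reaction energy that comes to -22.6 kcal/mol in electronic energy between the minima at the two ends of the path at B3LYP-D3(BJ)/def2-SVP in the gas phase.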